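In `Cl[C:1]([CH:2]=[CH2:3])=[CH2:5]` a chlorine sits on C1, between the methylene end C5 and the vinyl carbon C2, while C3 carries only hydrogens. In `FC[CH:9]=[O:6]` a fluoromethyl group sits on the carbonyl carbon C9, next to O6. The product as drawn is `FC[C@H:9]1[CH2:3][CH:2]=[C:1](Cl)[CH2:5][O:6]1`. The step drawn here, read from left to right, is a hetero-Diels-Alder reaction of a diene with a heterodienophile. Two bonds form, C3-C9 and C5-O6, and they close a six-membered ring. C2-C1 rises to a double bond, C3-C2 and C1-C5 drop to single bonds, and C9-O6 drops to a single bond.

How high should the barrier to these changes be? The forecaster reasoned that the fluoromethyl group would withdraw electron density from the carbonyl and so trim the barrier. It expected the new carbon-oxygen bond to form late, and it reasoned that this should keep the barrier above that of an all-carbon analog. The forecaster expected the ring closure to release energy; it reasoned that the release would be less than in an all-carbon version because the carbon-oxygen sigma bond gained should be only moderately stronger than the carbonyl pi bond lost.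

The setting, unless another is named: electronic energy, ωB97M-V/def2-TZVP//B3LYP-D3(BJ)/def2-SVP, the gas phase, with a barrier measured from the separated molecules. In the calculation, the endo transition state carries a barrier of 23.8 kcal/mol in electronic energy above the separated molecules at ωB97M-V/def2-TZVP//B3LYP-D3(BJ)/def2-SVP in the gas phase. The blind forecast of 25.0 kcal/mol for the barrier in electronic energy above the separated molecules at ωB97M-V/def2-TZVP//B3LYP-D3(BJ)/def2-SVP in the gas phase came out 1.2 kcal/mol too high, which counts as a hit.

The same saddle point can be quoted in other kinds of energy. Zero-point energy brings a barrier of 26.3 kcal/mol in electronic energy with zero-point energy above the separated molecules at ωB97M-V/def2-TZVP//B3LYP-D3(BJ)/def2-SVP in the gas phase. The enthalpy of activation is the difference in heat content between the transition state and the reactants at constant pressure. For this step the enthalpy entry is a barrier of 25.2 kcal/mol in enthalpy above the separated molecules at ωB97M-V/def2-TZVP//B3LYP-D3(BJ)/def2-SVP in the gas phase. Harmonic free energy yields a barrier of 39.6 kcal/mol in free energy (harmonic, 1 atm) above the separated molecules at ωB97M-V/def2-TZVP//B3LYP-D3(BJ)/def2-SVP in the gas phase. Treating the low modes after Grimme yields a barrier of 39.9 kcal/mol in free energy (low modes after Grimme, 1 atm) above the separated molecules at ωB97M-V/def2-TZVP//B3LYP-D3(BJ)/def2-SVP in the gas phase. The change of standard state then gives a barrier of 38.0 kcal/mol in free energy (low modes after Grimme, 1 M) above the separated molecules at ωB97M-V/def2-TZVP//B3LYP-D3(BJ)/def2-SVP in the gas phase. The harmonic treatment at that standard state has a barrier of 37.7 kcal/mol in free energy (harmonic, 1 M) above the separated molecules at ωB97M-V/def2-TZVP//B3LYP-D3(BJ)/def2-SVP in the gas phase.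

From where is the barrier counted? Counted from the complex of the two partners the barrier in electronic energy at B3LYP-D3(BJ)/def2-SVP in the gas phase is 3.3 kcal/mol higher than counted from the separated molecules. One caution: in a basis of this size each partner borrows the other's basis functions once the two are close, which lowers the complex and the transition state by a few kcal/mol against the separated molecules (basis-set superposition). Counted that way, the electronic energy shows a barrier of 25.2 kcal/mol in electronic energy above the complex of the two partners at ωB97M-V/def2-TZVP//B3LYP-D3(BJ)/def2-SVP in the gas phase. On the free-energy side, the same start shows a barrier of 29.0 kcal/mol in free energy (low modes after Grimme, 1 M) above the complex of the two partners at ωB97M-V/def2-TZVP//B3LYP-D3(BJ)/def2-SVP in the gas phase.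

Where does the step lead? The step has a reaction energy of -30.5 kcal/mol in electronic energy between the separate, relaxed molecules of the two sides at ωB97M-V/def2-TZVP//B3LYP-D3(BJ)/def2-SVP in the gas phase. The blind forecast of -19.0 kcal/mol for the reaction energy in electronic energy between the separate, relaxed molecules of the two sides at ωB97M-V/def2-TZVP//B3LYP-D3(BJ)/def2-SVP in the gas phase came out 11.5 kcal/mol too high. The path shows a reaction energy of -27.4 kcal/mol in electronic energy between the minima at the two ends of the path at ωB97M-V/def2-TZVP//B3LYP-D3(BJ)/def2-SVP in the gas phase. The geometry method gives a reaction energy of -26.1 kcal/mol in electronic energy between the minima at the two ends of the path at B3LYP-D3(BJ)/def2-SVP in the gas phase.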